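Notes to self on one radical step, labels as drawn: `O(Cn1c2c(cccc2OCc2ccccc2)[c:6](c1)[C:1](O)C(F)(F)F)C.[CH:9](C#N)=[CH2:4]>>FC([C@@:1](O)([c:6]1cn(c2c(cccc12)OCc1ccccc1)COC)[CH2:4][CH:9]C#N)(F)F`.

The forecaster pictured C1 as a radical centre attacking C4, the unsubstituted end of the acrylonitrile. It reasoned that the new radical would sit on C9 next to the cyano group. The forecaster pictured the transition state as a single simple approach of the two carbons.

What happens here is an attack of a carbon radical on an alkene with an acceptor group.

In the drawing, C1 bears a hydroxyl group and a trifluoromethyl group and is bonded to C6 of the ring. The forecaster judged the radical at C1 to be tertiary and strongly stabilised. It reasoned that the spin should spread into the ring through C6 and that the hydroxyl lone pair should add stabilisation and nucleophilic character. The forecaster expected the trifluoromethyl group to pull against that polarity and reduce the nucleophilicity of the radical. It expected C1 to pyramidalise and give up conjugation with the ring. The forecaster thought this loss would be the main source of the barrier. It expected the step to be only modestly exothermic since one stabilised radical would replace another while a new bond formed. The forecaster reasoned that dispersion and perhaps a contact between the hydroxyl and cyano groups would bind the two partners. It thought that part of this binding would be lost at the saddle point and that polar assistance would offset some of the cost. For the new bond it expected a fairly early transition state, with a distance slightly longer than for simple alkyl radicals.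

Now the calculation. Barriers start from the partners' complex, as gas-phase electronic energy. Behind both energies and geometries stands OrbMol v2, which is a neural network potential.

For this addition the computation returns a 10.8 kcal/mol barrier. The blind guess of 13.0 kcal/mol for the barrier proved 2.2 kcal/mol too high. The energy balance of the step is a reaction energy that comes to -11.8 kcal/mol from start to end of the path. The start is one located arrangement of the partners, in one conformer, which need not be the lowest.

On to the geometry, bond by bond. In the drawing, C4-C9 turns into a single bond in the product. The computed structures have C4-C9 of length 1.33 Å at the start of the path, C4-C9 at 1.37 Å at the saddle point and C4-C9 at 1.49 Å at the end of the path. The link between the ring and the radical carbon shows C6-C1 of length 1.40 Å at the path's reactant end, C6-C1 at 1.44 Å at the transition state and C6-C1 at 1.50 Å at the end of the path. The new bond appears with C1-C4 of length 1.55 Å in the path's last minimum and C1-C4 at 2.17 Å at the saddle point. The forecast of 2.24 Å for C1-C4 proved 0.07 Å too long. The potential was fitted to ωB97M-V/def2-TZVPD.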